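Two carbonyl groups stand right beside the reacting atoms in this reaction: `COC(=O)[C:7]#[N+:5][S-:8].O=C(c1ccco1)[CH:6]=[CH2:9]>>COC(=O)[C:7]1=[N:5][S:8][C@@H:6](C(=O)c2ccco2)[CH2:9]1`. As drawn, from left to right, this step is a 1,3-dipolar cycloaddition of a nitrile sulfide to an alkene.

The nitrile sulfide `COC(=O)[C:7]#[N+:5][S-:8]` is a linear-drawn chain of carbon, nitrogen and sulfur. C7 carries a methyl ester group and has a triple bond to N5. N5 carries the formal plus charge. S8 stands at the end of the chain, carries the formal minus charge and has no other substituent. The ester carbonyl is therefore attached directly to one reacting end of this chain, and the sulfur is the other reacting end.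

The alkene `[CH2:9]=[CH:6]C(=O)c1ccco1` is a ketone whose carbonyl carbon holds a furan ring on one side and a vinyl group on the other. In the vinyl group, C6 is attached to the carbonyl carbon and carries one hydrogen. C9 is the terminal methylene carbon, with two hydrogens and no other substituent. The two ends of the alkene therefore differ as drawn: one carries the ketone, and the other carries only hydrogens.

Two bonds form. C7-C9 joins the ester-bearing carbon to the methylene end. S8-C6 joins the sulfur to the carbon bearing the ketone. C7-N5 drops to a double bond, and C9-C6 drops to a single bond.

The product holds a new five-membered ring with nitrogen and sulfur as neighbours, and its drawing has no formal charges. C6 is now a stereocentre, bearing the ketone, a hydrogen and two ring bonds.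

The geometries come from B3LYP-D3(BJ)/def2-SVP; the barriers, electronic energies in the gas phase, count from the complex of the two partners. The two molecules first bind to a complex that lies 3.4 kcal/mol below them at B3LYP/def2-SVP; from the separated molecules the saddle point stands at 5.8 kcal/mol: the barriers here count from the complex, where the climb starts. The depth of the complex is no sharp number here: in a double-zeta basis close partners borrow each other's basis functions, and that lowers both the complex and the transition state by a few kcal/mol against the separated molecules. From B3LYP/def2-SVP to B3LYP-D3(BJ)/def2-SVP this step's barrier goes from 9.2 kcal/mol to 8.9 kcal/mol: by -0.3 kcal/mol. In its class, 667 steps computed alike, the same change comes to -2.7 kcal/mol in the median and to between -3.8 kcal/mol and -1.2 kcal/mol in eight of ten: this step lies over the upper end of that span. What to allow for on a next step of this class computed alike: 1.5 kcal/mol around the barrier at B3LYP/def2-SVP with the class's median added, as in eight of ten or more of these steps. This step's own sum, 6.5 kcal/mol, misses its barrier at B3LYP-D3(BJ)/def2-SVP by 2.4 kcal/mol: more than the allowance; without the median added the miss is 0.3 kcal/mol; this step is itself among the 667 steps counted.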